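`N#CC[C@@H:5]1[CH:6]=[CH:2][CH2:7][O:9][S@:3]1=O`

A cyanomethyl group and one hydrogen sit on C5, the ring carbon bonded to the sulfur atom S3, in the reactant `N#CC[C@@H:5]1[CH:6]=[CH:2][CH2:7][O:9][S@:3]1=O`; S3 carries an exocyclic oxygen beside its ring oxygen O9. C7 is a methylene carbon between O9 and the alkene carbon C2. The whole step as drawn is `N#CC[C@@H:5]1[CH:6]=[CH:2][CH2:7][O:9][S@:3]1=O>>N#CC/[CH:5]=[CH:6]\[CH:2]=[CH2:7].O=[S:3]=[O:9]`.

The step drawn here, read from left to right, is a retro-hetero-Diels-Alder loss of sulfur dioxide from a sultine to a diene.

The reactant is one six-membered ring of C5, C6, C2, C7, O9 and S3, with a double bond between C6 and C2, and both C5 and S3 are drawn as stereocentres. The product side holds two separate molecules: the open-chain diene `N#CC/[CH:5]=[CH:6]\[CH:2]=[CH2:7]`, with the cyanomethyl group at its end C5 and a methylene end at C7, and sulfur dioxide `O=[S:3]=[O:9]`, built from S3, O9 and the exocyclic oxygen. Two ring bonds break, C5-S3 and C7-O9, and no bond joins a new pair of atoms. C5-C6 rises to a double bond, and so does C2-C7. O9-S3 rises to a double bond as well. C6-C2 drops to a single bond. The C5-C6 double bond of the diene is drawn cis, with the cyanomethyl carbon and C2 on the same side.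

All energies are electronic energies in the gas phase; the geometries come from B3LYP-D3(BJ)/def2-SVP and stay the same at both levels; by reaction energy is meant the difference between the separate, relaxed molecules of the two sides. The reaction energy of this step is 15.3 kcal/mol at B3LYP-D3(BJ)/def2-SVP, 4.2 kcal/mol at B3LYP-D3(BJ)/def2-TZVP: the reaction energy shifts by -11.1 kcal/mol. In this class, with 326 steps counted, the shift has a median of -10.8 kcal/mol, eight of ten from -11.6 kcal/mol to -10.1 kcal/mol; among those counted, this step lies inside that span. Given a further step of the class, the estimate of the reaction energy at B3LYP-D3(BJ)/def2-TZVP is the value at B3LYP-D3(BJ)/def2-SVP less 10.8 kcal/mol, give or take 0.8 kcal/mol, that span's farthest reach from its median; the margin tells how well the one level can stand in for the other in this class, not how accurate either is. On this step: 15.3 kcal/mol less 10.8 kcal/mol gives 4.5 kcal/mol, where B3LYP-D3(BJ)/def2-TZVP gives 4.2 kcal/mol; 0.3 kcal/mol apart, inside the margin.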